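Benzyl member, then 4-pyridyl member: `O=[C:7]1[O:3][CH2:6][CH:5]=[CH:2][C@@H:8]1Cc1ccccc1>>O=[C:7]=[O:3].c1ccc(C/[CH:8]=[CH:2]/[CH:5]=[CH2:6])cc1` and `O=[C:7]1[O:3][CH2:6][CH:5]=[CH:2][C@@H:8]1c1ccncc1>>O=[C:7]=[O:3].c1cc(/[CH:8]=[CH:2]/[CH:5]=[CH2:6])ccn1`.

One class holds both reactions shown: taken from left to right as drawn, either one is a retro-hetero-Diels-Alder loss of carbon dioxide from a 3,6-dihydro-2-pyranone to a diene.

The single change between the two: the group on C8, benzyl in the benzyl member, 4-pyridyl in the 4-pyridyl member. On the left-hand side of each reaction stands one molecule, a six-membered ring of C8, C7, O3, C6, C5 and C2, with a carbonyl oxygen on C7 and a double bond between C2 and C5. On the right-hand side stand two molecules: carbon dioxide, made of C7, O3 and the carbonyl oxygen, and an open-chain diene running C8, C2, C5, C6. In both reactions, two ring bonds are gone: C8-C7 breaks and C6-O3 breaks. C8-C2 rises to a double bond, C5-C6 rises to a double bond, and O3-C7 rises to a double bond. C2-C5 drops to a single bond. On both sides the group is bonded to C8, an atom whose bonds change; on the right-hand side C8 is an end carbon of the diene. In the benzyl member, a methylene carbon stands on C8 and carries the phenyl ring. In the 4-pyridyl member, the ring carbon opposite the nitrogen is bonded to C8 directly.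

What is compared throughout is the electronic reaction energy in the gas phase; for both members the reaction energy is taken between the separate, relaxed molecules of the two sides, right-hand side less left-hand side; structures are not part of the comparison: reactants and products are those optimised at B3LYP-D3(BJ)/def2-SVP for both levels; reaction energies are ranked with their signs, the more negative being the lower, and not ranked at 1.0 kcal/mol or less apart.

At B3LYP-D3(BJ)/def2-SVP the reaction energy of the benzyl member is 0.2 kcal/mol and that of the 4-pyridyl member -5.1 kcal/mol; the difference comes to 5.3 kcal/mol, and the lower value belongs to the 4-pyridyl member.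

At B3LYP-D3(BJ)/def2-TZVP, -6.4 kcal/mol is computed as the reaction energy of the benzyl member, -11.6 kcal/mol as that of the 4-pyridyl member: the 4-pyridyl member is lower in reaction energy by 5.2 kcal/mol.

The difference, the 4-pyridyl member's reaction energy less the benzyl member's, is itself a reaction energy: that of a formal exchange, the 4-pyridyl member's reaction run forwards and the benzyl member's run backwards.

Between B3LYP-D3(BJ)/def2-SVP and B3LYP-D3(BJ)/def2-TZVP the shifts in reaction energy are -6.6 kcal/mol for the benzyl member, -6.5 kcal/mol for the 4-pyridyl member; with its sign, the difference is -5.3 kcal/mol before and -5.2 kcal/mol after the change, 0.1 kcal/mol apart.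

For 387 pairs from 306 reactions of the class, a pair's difference changes by a median of 0.3 kcal/mol, against 6.6 kcal/mol for a reaction energy alone, both as sizes; in eight pairs out of ten the change is 0.8 kcal/mol or less; ranking is possible at B3LYP-D3(BJ)/def2-SVP for 285 pairs: at B3LYP-D3(BJ)/def2-TZVP the ranking comes out the same in 259, opposite in none, too close to call in 26; this pair is part of that count.

Looking ahead to the next pair of this class, carry the difference at B3LYP-D3(BJ)/def2-SVP over unchanged; eight times out of ten the difference at B3LYP-D3(BJ)/def2-TZVP lies within 0.8 kcal/mol of that; in 259 of the 285 ranked pairs the lower member stays the same; one reaction energy alone shifts by 6.6 kcal/mol in the median, at least double the 0.3 kcal/mol of a difference; whether either level is right in itself, these counts do not say.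

Held against that rule, this pair's difference changes by 0.1 kcal/mol, within the rule's 0.8 kcal/mol; at B3LYP-D3(BJ)/def2-SVP as at B3LYP-D3(BJ)/def2-TZVP, the lower reaction energy belongs to the 4-pyridyl member.

How often such an estimate holds was counted on some computed cases of the class; for further cases it may hold less often.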